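Two bonds have to break in `CCOc1ccccc1-[c:7]1[n:6][n:5][n:4](C)[n:3]1>>CCOc1ccccc1[C:7]#[N+:3][N-:4]C.[N:6]#[N:5]`: C7-N6 and N4-N5. As drawn, from left to right, this step is a loss of dinitrogen from a 2,5-disubstituted tetrazole to a nitrile imine.

The reactant `CCOc1ccccc1-[c:7]1[n:6][n:5][n:4](C)[n:3]1` is built on a five-membered ring of one carbon and four nitrogens, closed in the sequence C7, N6, N5, N4, N3 and back to C7. It is drawn neutral, with no formal charge on any atom. Two of the ring atoms bear substituents. C7 carries an aryl group: a benzene ring attached through one of its carbons, with an ethoxy group on the neighbouring ring carbon. N4 carries a methyl group. N3, N5 and N6 carry neither a substituent nor a hydrogen. The two bonds that break open the ring at C7 and at N4 and separate it into two fragments: N5 with N6, and C7 with N3 and N4. No atom pair gains a bond that it lacks in the reactant: C7-N3 and N5-N6 are already present in the ring, and both are drawn as triple bonds in the products. No bond of the ethoxy group or of the benzene ring changes. The larger product `CCOc1ccccc1[C:7]#[N+:3][N-:4]C` is an open chain. In it, C7 bears the aryl group and has a triple bond to N3, which carries the formal positive charge. N4 is bonded to N3, bears the methyl group and carries the formal negative charge. N5 and N6 leave as the neutral molecule `N#N`.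

Gas phase, electronic energies, barriers from the reactant at its lowest located minimum; the geometries come from B3LYP-D3(BJ)/def2-SVP. 42.7 kcal/mol at B3LYP-D3(BJ)/def2-SVP, 39.0 kcal/mol at B3LYP-D3(BJ)/def2-TZVP: this step's barrier moves by -3.7 kcal/mol between the two. Of its class 171 steps are computed alike: for them that move has a median of -3.5 kcal/mol, and eight of ten lie between -3.8 kcal/mol and -3.1 kcal/mol: this step lies inside that span. What to allow for on a next step of this class computed alike: 0.4 kcal/mol around the barrier at B3LYP-D3(BJ)/def2-SVP with the class's median added, as in eight of ten or more of these steps. For this step the sum is 39.2 kcal/mol and the barrier at B3LYP-D3(BJ)/def2-TZVP 39.0 kcal/mol: 0.2 kcal/mol apart, within the allowance; without the median added the miss is 3.7 kcal/mol; this step is one of the 171 steps counted.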